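Student: How high is the barrier when the carboxyl carbon of this amidine moves from carbon to nitrogen, and how near could somebody come to it who had only the drawings?

Tutor: Let us begin with what the forecaster could see. It had the reactant `[H]/[N:2]=[C:4](\N)[CH:1](N)[C:3](=O)O`, the product `N/[C:4]([NH:2][C:3](=O)O)=[CH:1]/N`, the list of the bonds that change, and the method to be used. It saw no energy, no length and no bond order from the calculation.

The drawings say this much. C3 is the carbon of the carboxyl group and is bonded to C1, which also bears an amino group. C1 is bonded to C4, the amidine carbon, and C4 carries a double bond to N2. In the product C3 sits on N2. The bond C1-C3 breaks and the bond C3-N2 forms. The bond C4-N2 drops to a single bond, and C1-C4 rises to a double bond. The reacting atoms C1, C4, N2 and C3 form a ring of four atoms at the transition state.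

From there the forecaster reasoned as follows. It thought that a shift of this kind across a single atom should be unfavourable. It argued that the migrating carbon could use its carbonyl group to ease the electronic problem, and that the lone pair on N2 could attack C3 while C1-C3 loosens. The amino group on C1 was thought to help as that bond weakens. The forecaster judged that a four-membered transition state would still be costly, and it expected the product to be less stabilised than the amidine. The barrier it expected was high on both grounds. For the geometry it expected C1-C3 to be well stretched. It expected C3-N2 to be the shorter distance, since in the forecaster's view nitrogen should bond at shorter range than carbon. Making and breaking should be comparably advanced, it thought.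

Now to the optimised saddle point, beginning with its geometry. The new bond appears there as C3-N2 at 1.64 Å at the transition state, against C3-N2 at 1.43 Å at the product end of the path. On that distance, the blind forecast of 1.95 Å for C3-N2 at the transition state came out 0.31 Å too long. The bond that breaks starts with C1-C3 at 1.55 Å at the reactant end of the path and is found with C1-C3 at 2.08 Å at the transition state. The forecast of 2.05 Å for C1-C3 came out 0.03 Å too short, which counts as a hit.

How far have the two bonds come? A convention is needed here: by bond order is meant the Wiberg bond order in the IAO basis, by charge the IAO charge, at B3LYP-D3(BJ)/def2-SVP. Counted in this way, C3-N2 has made 64% of its change in bond order at the transition state, and C1-C3 has made 53% of its change in bond order. The calculation also finds that the two forming and breaking bonds have made 59% of their change in bond order on average. As to where the saddle point lies, the blind forecast that the transition state would be central holds: the transition state is central.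

That leaves the energy. One more convention: energies are given in electronic energy at M06-2X/def2-TZVP//B3LYP-D3(BJ)/def2-SVP in the gas phase, unless something else is named, and a barrier is counted from the minimum at the reactant end of the path. The product end lies at a reaction energy of 19.2 kcal/mol in electronic energy between the minima at the two ends of the path at M06-2X/def2-TZVP//B3LYP-D3(BJ)/def2-SVP in the gas phase. The climb to the saddle point comes out as a 65.8 kcal/mol barrier in electronic energy above the minimum at the reactant end of the path at M06-2X/def2-TZVP//B3LYP-D3(BJ)/def2-SVP in the gas phase. For this height, the blind forecast of 38.0 kcal/mol for the barrier in electronic energy above the minimum at the reactant end of the path at M06-2X/def2-TZVP//B3LYP-D3(BJ)/def2-SVP in the gas phase came out 27.8 kcal/mol too low.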